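Two trifluoromethyl groups mark the reactant as drawn, `FC(F)(F)/[C:9]([CH:2]=[CH2:5])=[CH:4]\CCC/[CH:6]=[CH:7]/C(F)(F)F`. One sits on C9 and the other on C7, and both of these carbons take part in the reaction. C9 also carries the vinyl unit C2-C5 and is double-bonded to C4. The four carbons C5, C2, C9 and C4 thus make up a conjugated chain, with its two double bonds joined through C2-C9. C7 is double-bonded to C6, and this alkene is the second unsaturated unit of the molecule. The two ends of the conjugated chain differ: C5 is a bare methylene end with two hydrogens, whereas C4 bears one hydrogen and a tether of three methylene groups. That tether runs to C6, which also bears one hydrogen, and it is the sole link between the two unsaturated units. The trifluoromethyl group on C9 stands next to both C2 and C4; the one on C7 stands next to C6. C2 and C7 each carry one hydrogen. With the same labels, the whole step is `FC(F)(F)/[C:9]([CH:2]=[CH2:5])=[CH:4]\CCC/[CH:6]=[CH:7]/C(F)(F)F>>FC(F)(F)[C:9]1=[CH:2][CH2:5][C@H:7](C(F)(F)F)[C@H:6]2CCC[C@H:4]12`. As drawn, from left to right, this step is an intramolecular Diels-Alder reaction.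

Two bonds form, C5-C7 and C4-C6. The new bond C5-C7 joins the methylene end of the conjugated chain to the carbon that bears a trifluoromethyl group. The new bond C4-C6 joins the two carbons that carry the tether. Three drawn double bonds are given up: C5-C2, C9-C4 and C7-C6 each drops to a single bond. C2-C9 rises to a double bond. These are four changes of order beside the two new bonds, and no bond is lost outright.

The product is bicyclic. Its six-membered ring contains C9, C2, C5, C7, C6 and C4, and it holds one double bond, C2-C9, with a trifluoromethyl group on C9. C5 is now a methylene group of that ring, between C2 and C7. The five-membered ring contains C4, C6 and the three methylene groups of the tether, and the two rings share C4-C6. C7, C6 and C4 are stereocentres as drawn, each bearing one hydrogen, and C7 retains its trifluoromethyl group. The transition state of this step has the trans shape.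

A bond's progress is the share made of its change in Wiberg bond order from end to end of the path; the energies, electronic, in the gas phase, at B3LYP-D3(BJ)/def2-SVP, count from the minimum at the reactant end of the path. 17.1 kcal/mol up to the saddle point, -40.6 kcal/mol from end to end of the path. At the saddle point C5-C7 measures 2.32 Å (bond order 0.32) and C4-C6 measures 2.21 Å (bond order 0.34). There the two forming bonds have come 34% of their way on the mean; in its class, 166 steps computed alike, the median is 35% and eight of ten lie between 33% and 38%: this step lies at the lower edge of that span, within a point of its end. Up to a reaction energy of -36.3 kcal/mol, their median, these steps make up the more downhill half, with saddle points at a median of 34%; the other half at 37%: in this class the bonds have come less far at the saddle points of the more downhill steps; this step is of the more downhill half. Three classes computed alike, in the order of their median reaction energies, each with that median and with the median of how far the bonds have come at its saddle points: this step's own class, 166 steps: -36.3 kcal/mol, 35%; 43 steps of the kind a retro-Diels-Alder loss of an alkene from a bicyclooctadiene to an arene: -10.3 kcal/mol, 50%; 143 steps of the kind a [2+2] cycloreversion of a beta-lactone to a ketene and a carbonyl compound: +25.4 kcal/mol, 62%. On a next step of this step's class allow for 3 points to either side of the class's median: eight of ten or more of its steps lie within that; less far the more downhill that next step is.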